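In `[CH3:7][NH:5]CC#N` the nitrogen N5 carries three different neighbours: its own hydrogen, a methylene group that leads on to the cyano group, and the methyl carbon C7. H7 is one of the hydrogens on that methyl carbon, so the migrating atom's origin and its destination are separated by a single bond. With labels the reactant is written `N#CC[NH:5][CH3:7]`.

The step moves H7 from carbon to the adjacent nitrogen. The bond C7-H7 breaks and the bond N5-H7 forms, and nothing else in the skeleton is redrawn; the cyano group and its methylene link appear unchanged on both sides. The product `N#CC[NH2+:5][CH2-:7]` is drawn with a formal positive charge on N5, which now holds two hydrogens, and a formal negative charge on C7, which keeps two. Opposite formal charges thus sit on directly bonded atoms in a molecule that is neutral overall.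

Two questions are open once the structures have been read. How high is the barrier to this shift of a hydrogen between neighbouring atoms? And by how much does the answer differ when the same stationary points are evaluated at the other levels considered? The saddle point and the minima on either side of it were optimised at B3LYP-D3(BJ)/def2-SVP, and the remaining levels enter as single points on those structures. On conventions, what follows is electronic energy at B3LYP-D3(BJ)/def2-SVP in the gas phase wherever nothing else is named, with each barrier counted from the minimum at the reactant end of the path.

Taking the geometry's own level and then the two others in turn, the barrier in electronic energy above the minimum at the reactant end of the path in the gas phase, always with the saddle point and the minima on both sides as optimised at B3LYP-D3(BJ)/def2-SVP, comes to 86.6 kcal/mol at B3LYP-D3(BJ)/def2-SVP, 86.8 kcal/mol at B3LYP/def2-SVP and 86.0 kcal/mol at M06-2X/def2-TZVP.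

The reaction energies deserve a paragraph of their own. At the level of the optimisation, the product minimum is reached with a 71.6 kcal/mol reaction energy in electronic energy between the minima at the two ends of the path at B3LYP-D3(BJ)/def2-SVP in the gas phase. For the second level the calculation gives a 72.0 kcal/mol reaction energy in electronic energy between the minima at the two ends of the path at B3LYP/def2-SVP//B3LYP-D3(BJ)/def2-SVP in the gas phase. The third level yields a 68.9 kcal/mol reaction energy in electronic energy between the minima at the two ends of the path at M06-2X/def2-TZVP//B3LYP-D3(BJ)/def2-SVP in the gas phase.

What remains is the size of each shift in the barrier against the level of the geometry, for this one saddle point only. For the first of the single-point levels, set against B3LYP-D3(BJ)/def2-SVP, B3LYP/def2-SVP//B3LYP-D3(BJ)/def2-SVP moves the barrier, counted from the minimum at the reactant end of the path, by 0.3 kcal/mol, which counts as about the same, both in electronic energy in the gas phase. For the other, set against B3LYP-D3(BJ)/def2-SVP, M06-2X/def2-TZVP//B3LYP-D3(BJ)/def2-SVP moves the barrier, counted from the minimum at the reactant end of the path, by 0.6 kcal/mol, which counts as about the same, both in electronic energy in the gas phase.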